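The forecaster had the drawn structures, the list of bonds that change, and the level and medium of the coming calculation. It had no energy, no length and no bond order. The open-chain ketone is `Clc1ccccc1[C:6](/[CH:9]=[CH:1]\[CH:5]=[CH2:8])=[O:2]` and the ring compound is `Clc1ccccc1[C:6]1=[CH:9][CH:1]=[CH:5][CH2:8][O:2]1`.

What do the drawings alone say? C6 carries the chlorophenyl group and the oxygen O2. From C6 the chain runs through C9, C1 and C5 to the methylene end C8. In the product O2 is joined to C8, so a six-membered ring has closed. C8-O2 forms, and it is the only new bond. C6-O2 drops to a single bond. C9-C6 rises to a double bond. C1-C9 drops to a single bond. C5-C1 rises to a double bond. C8-C5 drops to a single bond.

How high did the climb look from there? The forecaster reasoned that the double bond to oxygen is strong and that oxygen should therefore be a reluctant partner in such a closure. It thought that the chlorine next to the ketone would twist the aryl ring away from the carbonyl group and should take something off the barrier. The forecaster concluded that the first effect would still decide the height.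

How long should the new bond be at the top? The forecaster pictured a carbon-oxygen bond partly made but still long, roughly midway between the open reactant and the finished ring bond. It assumed that the shifts of the double bonds would keep pace with the closure, so that the transition state should be central.

Now the calculation, beginning with the geometry. The optimised saddle point has a single imaginary frequency of 461i cm-1, and along the whole way the path has a single stage. The closing contact appears there as C8-O2 at 1.97 Å at the transition state, against C8-O2 at 1.43 Å at the product end of the path. On this distance, the blind forecast of 2.05 Å for C8-O2 at the transition state is 0.08 Å longer than the calculated value and counts as a hit.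

What does the climb cost? A word on conventions: what follows is electronic energy at M06-2X/def2-TZVP on geometries from B3LYP-D3(BJ)/def2-SVP in the gas phase wherever nothing else is named, with each barrier counted from the minimum at the reactant end of the path. Several functionals were tried on the same geometries: with the saddle point and the minima on both sides kept as optimised at B3LYP-D3(BJ)/def2-SVP, the barrier in electronic energy above the minimum at the reactant end of the path in the gas phase comes to 16.7 kcal/mol at B3LYP-D3(BJ)/def2-SVP, 17.8 kcal/mol at M06-2X/6-311+G(d,p), 17.4 kcal/mol at M06-2X/6-31G(d), 18.1 kcal/mol at ωB97X-D/def2-SVP and 17.4 kcal/mol at M06-2X/def2-TZVP. Regarding that height, the blind forecast of 24.0 kcal/mol for the barrier in electronic energy above the minimum at the reactant end of the path at M06-2X/def2-TZVP//B3LYP-D3(BJ)/def2-SVP in the gas phase lies 6.6 kcal/mol over the calculated value. The ring compound is reached with a reaction energy in electronic energy between the minima at the two ends of the path at M06-2X/def2-TZVP//B3LYP-D3(BJ)/def2-SVP in the gas phase that comes to -9.2 kcal/mol.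

Does a surrounding medium shift the height? In the polar case, going from the gas phase to the SMD (solvation model based on density) continuum model of acetonitrile at B3LYP-D3(BJ)/def2-SVP, in electronic energy, moves the barrier, counted from the reactant at its lowest located minimum, by 0.1 kcal/mol, which counts as about the same. For the other medium, going from the gas phase to the SMD (solvation model based on density) continuum model of toluene at B3LYP-D3(BJ)/def2-SVP, in electronic energy, moves the barrier, counted from the reactant at its lowest located minimum, by 0.1 kcal/mol, which counts as about the same.

How far has the electronic change come at the top? For what comes next, the bond orders are of Wiberg's kind, in the IAO basis and the charges are IAO charges, at B3LYP-D3(BJ)/def2-SVP. The saddle point shows C8-O2 with a bond order of 0.39 at the transition state and C6-O2 with a bond order of 1.50. Along the carbon chain stand C9-C6 with a bond order of 1.28, C1-C9 with a bond order of 1.43 and C5-C1 with a bond order of 1.41, and at the chain's end C8-C5 with a bond order of 1.43. For the new bond, C8-O2 has covered 38% of the way to its product bond order. The blind forecast that the transition state would be central does not hold: the transition state is early.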